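`Cl[C:4]([CH:6]=[CH2:1])=[CH2:5].CN(C)C(=O)[CH:9]=[CH2:2]>>CN(C)C(=O)[C@@H:9]1[CH2:1][CH:6]=[C:4](Cl)[CH2:5][CH2:2]1`

`Cl[C:4]([CH:6]=[CH2:1])=[CH2:5].O=[N+]([O-])[CH:9]=[CH2:2]>>O=[N+]([O-])[C@@H:9]1[CH2:1][CH:6]=[C:4](Cl)[CH2:5][CH2:2]1`

Read from left to right, both reactions drawn here are of one class: each is a Diels-Alder reaction.

The dimethylcarbamoyl member and the nitro member share one diene, a butadiene with a chlorine atom on the inner carbon C4. Its chain runs C5, C4, C6, C1, with double bonds between C5 and C4 and between C6 and C1, and both C5 and C1 are methylene ends. The partner in each reaction is a substituted ethene whose double bond joins C9 and C2. C2 is a methylene end, and C9 bears one hydrogen and the changed group. The same two bonds form in each reaction: C1-C9 forms, and C5-C2 forms. No bond breaks. C6-C4 rises to a double bond. C1-C6, C4-C5 and C9-C2 each drop to a single bond. The changed group stands on C9, an atom that gains a bond. In the dimethylcarbamoyl member, C9 is joined to a carbonyl carbon that also bears a nitrogen with two methyl groups. In the nitro member, C9 is joined to a formally positive nitrogen bonded to two oxygens, one of them formally negative. Each product has a six-membered ring of C9, C1, C6, C4, C5 and C2, with chlorine on the ring alkene carbon C4 and the changed group on C9.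

A gap is called only where it is larger than 1.0 kcal/mol; each structure is optimised at B3LYP-D3(BJ)/def2-SVP, and the harmonic frequencies are computed on it at the same level; a barrier means, for both members, the height above the separated molecules; the level B3LYP-D3(BJ)/def2-SVP and the gas phase hold for every barrier here; a free energy here means 298.15 K and an ideal gas at 1 atm for every molecule; the free energy, unlike the electronic energy, counts that two separate molecules give up free motion to reach one saddle point. The members are compared by their endo transition states, and the exo ones are left out.

In electronic energy the calculation gives 10.1 kcal/mol for the dimethylcarbamoyl member and 8.3 kcal/mol for the nitro member: the nitro member has the lower one, by 1.8 kcal/mol.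

In free energy one finds a barrier of 25.6 kcal/mol for the dimethylcarbamoyl member and of 23.5 kcal/mol for the nitro member; the nitro member's is the lower by 2.1 kcal/mol.

The dimethylcarbamoyl member's barrier moves by +15.5 kcal/mol from electronic energy to free energy, the nitro member's by +15.2 kcal/mol; the gap between the two, counted as the nitro member's barrier less the dimethylcarbamoyl member's, changes from -1.8 kcal/mol to -2.1 kcal/mol, by 0.3 kcal/mol.

Across 3,505 counted pairs of 3,749 reactions in this class, 15.0 kcal/mol is the median size of a barrier's move and 0.3 kcal/mol that of a gap's; eight of ten gaps move by 0.7 kcal/mol or less; 2,051 of the pairs have a gap that is called in electronic energy: in free energy the order is kept in 1,832 of these, turned round in 1 and too close to call in 218; the count holds this pair too.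

If a further pair of this class is in question, the gap in electronic energy stands for the gap in free energy, give or take 0.7 kcal/mol in eight cases of ten; a single barrier is another matter: its median move, 15.0 kcal/mol, is at least twice the gap's, 0.3 kcal/mol; these numbers leave aside how near the harmonic treatment comes to the truth.

Worked on this pair: a move of 0.3 kcal/mol, within the 0.7 kcal/mol that eight of ten keep; the order of the two holds, with the nitro member the lower in electronic energy as in free energy.

How often such an estimate holds was counted on some computed cases of the class; for further cases it may hold less often.

With the geometries unchanged, a better level, ωB97M-V/def2-TZVP, gives electronic barriers of 16.9 kcal/mol for the dimethylcarbamoyl member and 15.5 kcal/mol for the nitro member.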